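Question: for the loss of methane from `[H]/N=[C:4](\[CH3:3])[N:8]=[C:9](C)[CH3:5]`, how high is the barrier at each of three levels of theory when all of them use one set of optimised structures?

Answer. Start with the bonds. C3-H5 forms, while C5-H5 breaks and C3-C4 breaks. With labels the step is written `[H]/N=[C:4](/[N:8]=[C:9](C)[CH3:5])[CH3:3]>>[CH4:3].C[C:9]([N:8]=[C:4]=N)=[CH2:5]`. In the reactant `[H]/N=[C:4](/[N:8]=[C:9](C)[CH3:5])[CH3:3]` the methyl carbon C3 sits on the imine carbon C4, C4 is joined to N8, N8 is doubly bonded to C9, and C9 carries the methyl carbon C5 with its hydrogen H5. H5 passes from C5 to C3, and C3 departs with it as methane, `[CH4:3]`. The remaining bonds of the chain adjust as drawn. C5-C9 rises to a double bond. C9-N8 drops to a single bond. C4-N8 rises to a double bond. What is left is `C[C:9]([N:8]=[C:4]=N)=[CH2:5]`, in which C4 holds two double bonds to nitrogen and C9 carries a methylene end.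

At the saddle point the reacting atoms C3, C4, N8, C9, C5 and H5 form a ring of six atoms. The saddle point and the minima on both sides of it were optimised at B3LYP-D3(BJ)/def2-SVP in the gas phase; every other level enters as a single point on those structures.

Three questions are open. How high is the barrier at the level of the geometries? What do the other two levels give for it? And what does the reaction energy come to at each of them?

An energy needs its convention: barriers are counted from the minimum at the reactant end of the path; unless something else is named they are given in electronic energy, in the gas phase, at B3LYP-D3(BJ)/def2-SVP.

For the barriers, the barrier in electronic energy above the minimum at the reactant end of the path in the gas phase, always with the saddle point and the minima on both sides as optimised at B3LYP-D3(BJ)/def2-SVP, comes to 72.6 kcal/mol at B3LYP-D3(BJ)/def2-SVP, 73.6 kcal/mol at B3LYP/def2-SVP and 78.3 kcal/mol at M06-2X/def2-TZVP.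

The reaction energies go in the same order of levels. At the level of the geometries the step has a 17.9 kcal/mol reaction energy in electronic energy between the minima at the two ends of the path at B3LYP-D3(BJ)/def2-SVP in the gas phase. Leaving out the dispersion term yields a 16.6 kcal/mol reaction energy in electronic energy between the minima at the two ends of the path at B3LYP/def2-SVP//B3LYP-D3(BJ)/def2-SVP in the gas phase. The third level assigns the step an 18.9 kcal/mol reaction energy in electronic energy between the minima at the two ends of the path at M06-2X/def2-TZVP//B3LYP-D3(BJ)/def2-SVP in the gas phase.

Now the shifts against the level of the geometries. As for the dispersion term, at B3LYP-D3(BJ)/def2-SVP, in electronic energy, the D3(BJ) dispersion term moves the barrier, counted from the minimum at the reactant end of the path, by 1.0 kcal/mol, which counts as about the same. For the third level, going from B3LYP-D3(BJ)/def2-SVP to M06-2X/def2-TZVP//B3LYP-D3(BJ)/def2-SVP, in electronic energy in the gas phase, raises the barrier, counted from the minimum at the reactant end of the path, by 5.7 kcal/mol.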